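What has to happen to the bonds in `CC(=O)[N-:5][N+:1](C)=[CH2:8].Br[C:2]#[CH:9]>>CC(=O)[N:5]1[N:1](C)[CH2:8][C:2](Br)=[CH:9]1`, and how much does the computed barrier of this step depend on the method?

Two bonds have to be made, C8-C2 and N5-C9, and two multiple bonds, C8-N1 and C2-C9, each have to give up one bond order. As drawn, from left to right, this step is a 1,3-dipolar cycloaddition of an azomethine imine to an alkyne.

Look at the molecules one at a time. In `[CH2:8]=[N+:1](C)[N-:5]C(C)=O` a chain of three atoms runs from N5 through N1 to the methylene carbon C8. N5 bears an acetyl group and carries the formal negative charge. N1 bears a methyl group, carries the formal positive charge and is double-bonded to C8. The partner, `[CH:9]#[C:2]Br`, is bromoacetylene: C2 and C9 share a triple bond, with bromine on C2 and hydrogen on C9.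

Now pair up the atoms. The methylene carbon C8 bonds to C2, the carbon with the bromine, and N5 bonds to C9, the carbon with the hydrogen. N1 stands in the middle of the chain and takes on no new bond, and the bond between the two nitrogens stays in place. C8-N1 drops to a single bond. C2-C9 is a triple bond in the alkyne and a double bond in the product.

The product, `CC(=O)[N:5]1[CH:9]=[C:2](Br)[CH2:8][N:1]1C`, is a five-membered ring with two nitrogens side by side and no formal charge. In it C2 keeps its bromine, C9 its hydrogen, N5 its acetyl group and N1 its methyl group.

The geometries come from B3LYP-D3(BJ)/def2-SVP; the barriers, electronic energies in the gas phase, count from the separated molecules. From M06-2X/def2-TZVP to ωB97M-V/def2-TZVP this step's barrier goes from 12.8 kcal/mol to 12.1 kcal/mol: by -0.7 kcal/mol. That move has a median of -0.8 kcal/mol in its class (53 steps computed alike) and runs from -1.3 kcal/mol to -0.4 kcal/mol in eight of ten: this step lies inside that span. Add the class's median to a barrier at M06-2X/def2-TZVP: in eight of ten or more of these steps the sum lay within 0.5 kcal/mol of the barrier at ωB97M-V/def2-TZVP; on a next step of the class allow for as much. For this step too the sum came within the allowance: 12.0 kcal/mol, 0.1 kcal/mol from its barrier at ωB97M-V/def2-TZVP; without the median added the miss is 0.7 kcal/mol; this step is one of the 53 steps counted.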